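What has to be known before anyone can talk about a barrier? Start with the structures as drawn: `COC(OC)/[N:9]=[C:3](\C)[O:1][C:8](C)=O>>COC(OC)[N:9]([C:3](C)=[O:1])[C:8](C)=O`. On the left, N9 carries the dimethoxymethyl group and is double-bonded to C3. C3 carries a methyl group and O1, and O1 carries C8, the carbon of an acetyl group. On the right, N9 carries the dimethoxymethyl group and two acetyl groups. The step drawn here, read from left to right, is a Mumm rearrangement.

N9-C8 forms and O1-C8 breaks, so the acetyl group on oxygen passes to nitrogen. C3-O1 rises to a double bond, and C3-N9 drops to a single bond.

How high is the saddle point between these two structures, and from where is that height counted? Barriers are counted from the reactant at its lowest located minimum; unless something else is named they are given in electronic energy, in the gas phase, at ωB97M-V/def2-TZVP//B3LYP-D3(BJ)/def2-SVP. The calculation arrives at a barrier in electronic energy above the reactant at its lowest located minimum at ωB97M-V/def2-TZVP//B3LYP-D3(BJ)/def2-SVP in the gas phase that comes to 17.4 kcal/mol.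

What becomes of the figure when the count starts elsewhere? The minimum at the reactant end of the path is a starting point of its own. From it the saddle point carries a barrier in electronic energy above the minimum at the reactant end of the path at ωB97M-V/def2-TZVP//B3LYP-D3(BJ)/def2-SVP in the gas phase that comes to 16.2 kcal/mol.

Now keep the structures and change the level of theory: what then? On the geometries optimised at B3LYP-D3(BJ)/def2-SVP, the saddle point's and those of the minima on both sides, the barrier in electronic energy above the reactant at its lowest located minimum in the gas phase comes to 15.7 kcal/mol at B3LYP-D3(BJ)/def2-SVP, 15.3 kcal/mol at B3LYP-D3(BJ)/def2-TZVP, 15.2 kcal/mol at PBE0-D3(BJ)/def2-SVP and 17.4 kcal/mol at ωB97M-V/def2-TZVP. How far does each number stand from the level of the geometries? In electronic energy in the gas phase, the change from B3LYP-D3(BJ)/def2-SVP to B3LYP-D3(BJ)/def2-TZVP//B3LYP-D3(BJ)/def2-SVP moves the barrier, counted from the reactant at its lowest located minimum, by 0.4 kcal/mol, which counts as about the same. Likewise, in electronic energy in the gas phase, the change from B3LYP-D3(BJ)/def2-SVP to PBE0-D3(BJ)/def2-SVP//B3LYP-D3(BJ)/def2-SVP moves the barrier, counted from the reactant at its lowest located minimum, by 0.5 kcal/mol, which counts as about the same.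

And the surroundings? The calculation treats two solvents, each with two continuum models. For the first solvent, going from the gas phase to a conductor-like polarizable continuum model of acetonitrile at B3LYP-D3(BJ)/def2-SVP, in electronic energy, moves the barrier, counted from the reactant at its lowest located minimum, by 0.8 kcal/mol, which counts as about the same. With its second model, going from the gas phase to the SMD (solvation model based on density) continuum model of acetonitrile at B3LYP-D3(BJ)/def2-SVP, in electronic energy, lowers the barrier, counted from the reactant at its lowest located minimum, by 1.3 kcal/mol. For the other solvent, going from the gas phase to a conductor-like polarizable continuum model of toluene at B3LYP-D3(BJ)/def2-SVP, in electronic energy, moves the barrier, counted from the reactant at its lowest located minimum, by 0.4 kcal/mol, which counts as about the same. With its second model, going from the gas phase to the SMD (solvation model based on density) continuum model of toluene at B3LYP-D3(BJ)/def2-SVP, in electronic energy, lowers the barrier, counted from the reactant at its lowest located minimum, by 1.5 kcal/mol.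

Where does the step lead? The path shows a reaction energy of -13.3 kcal/mol in electronic energy between the minima at the two ends of the path at B3LYP-D3(BJ)/def2-SVP in the gas phase. It also shows a reaction energy of -10.8 kcal/mol in electronic energy between the minima at the two ends of the path at ωB97M-V/def2-TZVP//B3LYP-D3(BJ)/def2-SVP in the gas phase.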